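Two bonds must break in `Fc1ccc([C:2]2=[C:1](F)[C:10](=[O:3])[C:7](=[O:8])[O:4]2)cc1>>[O+:8]#[C-:7].Fc1ccc([C:2](=[O:4])[C:1](F)=[C:10]=[O:3])cc1`: O4-C7 and C7-C10. Nothing joins that was apart. I read the drawing through. The reactant is a five-membered ring. C7 leaves it together with O8, as carbon monoxide, `[C-]#[O+]`. The ring opens to the chain `[O:3]=[C:10]=[C:1](F)[C:2](=[O:4])c1ccc(F)cc1`. O4-C2 rises to a double bond. C1-C2 drops to a single bond. C10-C1 rises to a double bond, and C7-O8 to a triple bond. So one molecule goes to two, and the chain keeps O3 on C10 and O4 on C2.

Now the pair. One member carries the 4-fluorophenyl group on C2: `[O:8]=[C:7]1[O:4][C:2](c2ccc(F)cc2)=[C:1](F)[C:10]1=[O:3]`. The other carries fluoro on that same carbon: `[O:8]=[C:7]1[O:4][C:2](F)=[C:1](F)[C:10]1=[O:3]`. It opens to `[O:3]=[C:10]=[C:1](F)[C:2](=[O:4])F`. The rest of the ring is drawn alike in both. Where does the change sit? C2 is bonded to O4, and O4 is one end of a breaking bond. As drawn, C2 loses no bond and gains none. So the group stands next to an atom that loses a bond. I have three questions. How high is each barrier? How far has each breaking bond come at each transition state? Where does each step end?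

I fix the ground for the energies: unless something else is named, barriers are counted from the reactant at its lowest located minimum and given in electronic energy, in the gas phase, at ωB97M-V/def2-TZVP//B3LYP-D3(BJ)/def2-SVP. In the calculation, going from the 4-fluorophenyl member to the fluoro member lowers the barrier in electronic energy above the reactant at its lowest located minimum at ωB97M-V/def2-TZVP//B3LYP-D3(BJ)/def2-SVP in the gas phase by 17.2 kcal/mol, from 33.2 kcal/mol to 16.0 kcal/mol. That is the effect to take apart.

I go to the transition states, one member beside the other. By bond order is meant the Wiberg bond order in the IAO basis, at B3LYP-D3(BJ)/def2-SVP. O4 is the neighbour of C2. I start with O4-C7. The share of its change in bond order that O4-C7 has made at the transition state of the 4-fluorophenyl member, 85%, and that at the transition state of the fluoro member, 86%, are about the same. I note that and move on. Now C7-C10, the other bond at C7. The share of its change in bond order that C7-C10 has made at the transition state of the fluoro member, 51%, is smaller than that at the transition state of the 4-fluorophenyl member, 73%. I stay with the fluoro member for a moment and set its two bonds against each other. There, O4-C7 is further along than C7-C10 at the transition state of the fluoro member. Now the two bonds as a pair. The mean share of their change in bond order that the two breaking bonds have made at the transition state of the 4-fluorophenyl member, 79%, is larger than that at the transition state of the fluoro member, 69%. How evenly do they change? The synchronicity at the transition state of the fluoro member, 0.75, is smaller than that at the transition state of the 4-fluorophenyl member, 0.92. Where does each transition state stand on the path? The transition state is late in both members.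

Where does each step end, with the two products apart? The reaction energy in electronic energy between the separate, relaxed molecules of the two sides at ωB97M-V/def2-TZVP//B3LYP-D3(BJ)/def2-SVP in the gas phase for the 4-fluorophenyl member, 23.2 kcal/mol, is higher than that for the fluoro member, 4.1 kcal/mol. I take one more look at the two members. The barrier in electronic energy above the reactant at its lowest located minimum at B3LYP-D3(BJ)/def2-SVP in the gas phase for the 4-fluorophenyl member, 35.9 kcal/mol, is higher than that for the fluoro member, 17.2 kcal/mol.

Does the share of change in C7-C10 go with the barrier in this pair?

In this pair the lower barrier in electronic energy above the reactant at its lowest located minimum at ωB97M-V/def2-TZVP//B3LYP-D3(BJ)/def2-SVP in the gas phase goes with the smaller share of its change in bond order that C7-C10 has made at the transition state.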